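`C/[CH:5]=[CH:2]\C.C[N:7](O)[C:6](=O)O`

I begin with the ring of four reacting atoms at the saddle point: C2, C5, N7 and C6. Here is the step: `C/[CH:5]=[CH:2]\C.C[N:7](O)[C:6](=O)O>>C[C@H:5]([C@H:2](C)[C:6](=O)O)[N:7](C)O`. I read the left side. C2 and C5 share a double bond, and each carries one methyl group. N7 carries a methyl group and a hydroxyl group. C6 carries a carbonyl oxygen and a hydroxyl group, and N7-C6 joins the two halves of the second molecule. Now the right side. N7 is bonded to C5. C6 is bonded to C2. I commit to the bookkeeping. N7-C6 breaks. C6-C2 forms. N7-C5 forms. C2-C5 drops to a single bond. Two bonds form and one breaks, all in the same step.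

I fix the geometry next. The saddle point and the minima on both sides were optimised at B3LYP-D3(BJ)/def2-SVP. Every other level here is a single point on those structures. Two things are open for me. What does leaving the geometry's own level do to the barrier? How high is the barrier at each level? I take the shifts first and the barriers second. Unless something else is named, an energy here is an electronic energy at B3LYP-D3(BJ)/def2-SVP in the gas phase, and a barrier is counted from the separated molecules.

I start with the dispersion term. At B3LYP-D3(BJ)/def2-SVP, in electronic energy, the D3(BJ) dispersion term lowers the barrier, counted from the separated molecules, by 8.6 kcal/mol. Next I turn to ωB97M-V/def2-TZVP. In electronic energy in the gas phase, the change from B3LYP-D3(BJ)/def2-SVP to ωB97M-V/def2-TZVP//B3LYP-D3(BJ)/def2-SVP raises the barrier, counted from the separated molecules, by 4.5 kcal/mol. I have both shifts. Now the barriers themselves, in the same order of levels. With the saddle point and the minima on both sides kept as optimised at B3LYP-D3(BJ)/def2-SVP, the barrier in electronic energy above the separated molecules in the gas phase comes to 43.3 kcal/mol at B3LYP-D3(BJ)/def2-SVP, 51.9 kcal/mol at B3LYP/def2-SVP and 47.8 kcal/mol at ωB97M-V/def2-TZVP.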